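Bonds to make and break, read off `C[S@@:9](=[O:1])[S:4][CH:5](CC#N)CC#N>>C[S:9][OH:1].N#CC[C:5](CC#N)=[S:4]`: H5-O1 forms, H5-C5 breaks, S4-S9 breaks. As drawn, from left to right, this step is a syn elimination of a thiosulfinate over five centres, giving a thiocarbonyl compound and a sulfenic acid. The reactant `C[S@@:9](=[O:1])[S:4][CH:5](CC#N)CC#N` is the thiosulfinate. S9 carries a methyl group, a double bond to O1 and a single bond to S4, and it is drawn as a stereocentre. S4 links S9 to C5. C5 carries H5 and two identical arms, each a methylene group ending in a cyano group. H5 passes from C5 to O1. C5-S4 rises to a double bond, and S9-O1 drops to a single bond. One product, `C[S:9][OH:1]`, is the sulfenic acid: a methyl group on S9, with O1 on S9 and the former H5 on O1. The stereocentre at S9 is gone in this drawing. The other product, `N#CC[C:5](=[S:4])CC#N`, is the thiocarbonyl compound, with the two arms and S4 on C5. At the saddle point the reacting atoms H5, O1, S9, S4 and C5 form a ring of five atoms. A barrier is counted from the reactant at its lowest located minimum; the level is B3LYP-D3(BJ)/def2-SVP throughout, and the kind of energy is electronic; the structures are the gas-phase ones throughout, and a solvent model is laid on them in single-point calculations. The barrier of this step is 15.7 kcal/mol in the gas phase, 17.2 kcal/mol in a conductor-like polarizable continuum model of acetonitrile, a shift of +1.5 kcal/mol with the change of medium. Among the steps counted for the class, 89 in all, the median of the shifts is +0.9 kcal/mol, and +0.1 kcal/mol to +1.5 kcal/mol is the span of eight in ten; this step, itself counted, lies at the upper edge of that span. If a further step of this class is in question, the barrier in the gas phase plus 0.9 kcal/mol serves as the estimate of the one in the conductor-like model of acetonitrile; the margin on that is 0.8 kcal/mol (so far does the span reach from its median); no error of a continuum model is in that margin, only the spread of the shift; with 0.8 kcal/mol of margin on 0.9 kcal/mol, eight cases of ten share the sign of the shift, while its size runs from +0.1 kcal/mol to +1.5 kcal/mol. This step's barrier by the rule is 15.7 kcal/mol plus 0.9 kcal/mol, which is 16.6 kcal/mol; in the conductor-like model of acetonitrile the calculation finds 17.2 kcal/mol, so that 0.6 kcal/mol lies between the two, inside the margin; with nothing added the gap would be 1.5 kcal/mol. The def2-SVP basis is too small for the bonds of oxidised sulfur. This step's gas-phase barrier is better taken from ωB97M-V/def2-TZVP, which on the same geometries gives 26.0 kcal/mol.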